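`C/[N:4]=[N+:1](\C)[N-:7]C(=O)C(F)(F)F.COC[CH:6]=[CH2:9]`

Which bonds have to be made, and which change their order, among N4, N1, N7, C6 and C9? Look at the reaction as drawn: `C/[N:4]=[N+:1](\C)[N-:7]C(=O)C(F)(F)F.COC[CH:6]=[CH2:9]>>COC[C@@H:6]1[N:7](C(=O)C(F)(F)F)[N:1](C)[N:4](C)[CH2:9]1`. The step drawn here, read from left to right, is a 1,3-dipolar cycloaddition of an azimine to an alkene.

Take the azimine. What do you see? A chain of three nitrogens. At one end stands N4, which carries a methyl group and is joined to N1 by a double bond. N1, in the middle, carries a second methyl group and the formal positive charge. N7, at the other end, is joined to N1 by a single bond, holds the formal negative charge and bears a trifluoroacetyl group, whose carbonyl carbon also carries the trifluoromethyl group.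

Now the alkene. Its double bond is C9-C6. C9 is a methylene end with two hydrogens. C6 carries one hydrogen and a methoxymethyl group.

Which end meets which? As drawn, N4 meets C9, and N7 meets C6. N4-C9 forms and N7-C6 forms: two new bonds. N4-N1 drops to a single bond, and C9-C6 drops to a single bond. Does any bond break? None does.

The product `COC[C@H:6]1[CH2:9][N:4](C)[N:1](C)[N:7]1C(=O)C(F)(F)F` holds a new five-membered ring of three nitrogens and two carbons, with single bonds all the way round. Its nitrogens carry no formal charge. C6, which now bears N7, C9, a hydrogen and the methoxymethyl group, is a stereocentre.

Both barriers are electronic energies in the gas phase, counted from the complex of the two partners, on geometries from B3LYP-D3(BJ)/def2-SVP. This step's numbers are for its exo transition state. The two molecules first bind to a complex that lies 9.9 kcal/mol below them at B3LYP-D3(BJ)/def2-SVP; from the separated molecules the saddle point stands at 1.8 kcal/mol: the barriers here count from the complex, where the climb starts. One caution: in a basis of this size each partner borrows the other's basis functions once the two are close, which lowers the complex and the transition state by a few kcal/mol against the separated molecules (basis-set superposition). The barrier of this step: 11.7 kcal/mol at B3LYP-D3(BJ)/def2-SVP; 18.3 kcal/mol at ωB97M-V/def2-TZVP; the move, +6.6 kcal/mol. That move has a median of +4.7 kcal/mol in its class (186 steps computed alike) and runs from +2.8 kcal/mol to +6.3 kcal/mol in eight of ten: this step lies over the upper end of that span. Add the class's median to a barrier at B3LYP-D3(BJ)/def2-SVP: in eight of ten or more of these steps the sum lay within 1.9 kcal/mol of the barrier at ωB97M-V/def2-TZVP; on a next step of the class allow for as much. For this step too the sum came within the allowance: 16.4 kcal/mol, 1.9 kcal/mol from its barrier at ωB97M-V/def2-TZVP; that allowance is the span's longer side: a step can lie beyond the nearer end of the span and within the allowance; without the median added the miss is 6.6 kcal/mol; this step is one of the 186 steps counted.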